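What does exchanging a dimethylcarbamoyl group for a 3-pyridyl group on the aldehyde partner do to the barrier of its ring-forming reaction with a chlorinated diene, and what does it do at the transition state?

The dimethylcarbamoyl member is drawn as `Cl/[CH:3]=[CH:6]/[CH:5]=[CH2:1].CN(C)C(=O)C[CH:9]=[O:4]>>CN(C)C(=O)C[C@H:9]1[C@H:3](Cl)[CH:6]=[CH:5][CH2:1][O:4]1`, and the 3-pyridyl member as `Cl/[CH:3]=[CH:6]/[CH:5]=[CH2:1].c1cncc(C[CH:9]=[O:4])c1>>Cl[C@@H:3]1[CH:6]=[CH:5][CH2:1][O:4][C@H:9]1Cc1cccnc1`. Both start from the diene `[CH2:1]=[CH:5]/[CH:6]=[CH:3]/Cl`; the aldehydes are `CN(C)C(=O)C[CH:9]=[O:4]` and `[O:4]=[CH:9]Cc1cccnc1`. C3, the diene carbon bearing chlorine, and C1, its methylene end, take up the aldehyde carbon C9 and the aldehyde oxygen O4. C3-C9 forms and C1-O4 forms. C9-O4 drops to a single bond, C3-C6 drops to a single bond, C5-C1 drops to a single bond, and C6-C5 rises to a double bond. The product ring holds six atoms: C9, C3, C6, C5, C1 and O4.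

The changed group stands on none of these atoms. It is bonded to the methylene carbon attached to C9, one carbon away from an atom that gains a bond. The dimethylcarbamoyl group binds there through its carbonyl carbon, the 3-pyridyl group through a ring carbon. Two questions open up. How high is the barrier in each member? And do the reacting atoms register a group placed one carbon off?

What follows is electronic energy at ωB97M-V/def2-TZVP on geometries from B3LYP-D3(BJ)/def2-SVP in the gas phase, with each barrier counted from the separated molecules, wherever nothing else is named. For this pair, from the dimethylcarbamoyl member to the 3-pyridyl member the barrier in electronic energy above the separated molecules at ωB97M-V/def2-TZVP//B3LYP-D3(BJ)/def2-SVP in the gas phase goes up by 1.5 kcal/mol, from 22.5 kcal/mol to 24.0 kcal/mol.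

Now the transition state of each member. By bond order is meant the Wiberg bond order in the IAO basis, by charge the IAO charge, at B3LYP-D3(BJ)/def2-SVP. The group stands one carbon from C9. The bond to ask about is C3-C9, the one that C9 gains, then C1-O4, the other new bond, and then the charges on the four atoms that these bonds join. How far has each bond come in each member, and what charge sits on C3, C1, C9 and O4? For these bonds and atoms, the two members are about the same in the share of its change in bond order that C3-C9 has made, the share of its change in bond order that C1-O4 has made, the charge on C3, the charge on C1, the charge on C9 and the charge on O4, all at the transition state. Along the reaction path, the transition state is central in both members.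

The step ends in the six-membered rings `CN(C)C(=O)C[C@@H]1OCC=C[C@H]1Cl` and `Cl[C@@H]1C=CCO[C@H]1Cc1cccnc1`. Where do these products stand relative to their starting molecules? Here, the reaction energy in electronic energy between the separate, relaxed molecules of the two sides at ωB97M-V/def2-TZVP//B3LYP-D3(BJ)/def2-SVP in the gas phase for the 3-pyridyl member, -30.4 kcal/mol, is lower than that for the dimethylcarbamoyl member, -29.0 kcal/mol. For the two barriers on the geometries' own method, the barrier in electronic energy above the separated molecules at B3LYP-D3(BJ)/def2-SVP in the gas phase for the 3-pyridyl member, 17.3 kcal/mol, is higher than that for the dimethylcarbamoyl member, 15.5 kcal/mol.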